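`Fc1cccc([C:4]#[N+:3][O-:6])c1.FC(F)(F)[C:9]#[CH:2]>>Fc1cccc(-[c:4]2[n:3][o:6][cH:2][c:9]2C(F)(F)F)c1`

`Fc1cccc([C:4]#[N+:3][O-:6])c1.C[C:9]#[CH:2]>>C[c:9]1[c:4](-c2cccc(F)c2)[n:3][o:6][cH:2]1`

As drawn, from left to right, either reaction is a 1,3-dipolar cycloaddition of a nitrile oxide to an alkyne.

The single change between the two structures is the group on C9: the trifluoromethyl member carries a trifluoromethyl group there, and the methyl member carries a methyl group. The nitrile oxide is the same in both reactions. Its carbon C4 is joined to a benzene ring that bears a fluorine atom meta to C4. C4 is triple-bonded to N3, which carries a formal positive charge, and N3 is bonded to O6, which carries a formal negative charge. The other reactant is a terminal alkyne, with C9 triple-bonded to C2 and one hydrogen on C2. In both reactions two bonds form: C4-C9 and O6-C2. C4-N3 drops to a double bond, as does C9-C2, in the product as drawn with localised bonds, and no bond between the reacting atoms breaks outright. The varied group stands directly on C9, an atom that takes up one of the new bonds, and one atom away from C2, which takes up the other. Each product is an isoxazole, a ring of five atoms in the sequence O6, N3, C4, C9, C2. The fluorophenyl ring remains on C4 and the hydrogen on C2, so the varied group in the product lies between these two ring positions.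

Electronic energy and the gas phase apply to every barrier here; each structure is the one optimised at B3LYP-D3(BJ)/def2-SVP, whatever the level of its energy; a barrier means, for both members, the height above the separated molecules; gaps of 1.0 kcal/mol or less are left uncalled.

At B3LYP-D3(BJ)/def2-SVP one finds a barrier of 7.2 kcal/mol for the trifluoromethyl member and of 13.2 kcal/mol for the methyl member, a gap of 6.0 kcal/mol with the trifluoromethyl member as the lower.

For the trifluoromethyl member the barrier at B3LYP-D3(BJ)/def2-TZVP is 10.8 kcal/mol, for the methyl member it is 15.5 kcal/mol; the gap is 4.7 kcal/mol, and the lower barrier is the trifluoromethyl member's.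

The trifluoromethyl member's barrier moves by +3.6 kcal/mol from B3LYP-D3(BJ)/def2-SVP to B3LYP-D3(BJ)/def2-TZVP, the methyl member's by +2.3 kcal/mol; the gap, the methyl member's barrier less the trifluoromethyl member's, goes from +6.0 kcal/mol to +4.7 kcal/mol: a move of 1.3 kcal/mol.

Over 244 counted pairs, made of 171 reactions of this class, 2.5 kcal/mol is the median size of a barrier's move and 0.3 kcal/mol that of a gap's; eight of ten gaps move by 0.8 kcal/mol or less; the order that is called at B3LYP-D3(BJ)/def2-SVP, in 130 pairs, stands at B3LYP-D3(BJ)/def2-TZVP in 112, is turned round in none and is too close to call in 18; this pair is one of those counted.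

As for a further pair of this class, the gap at B3LYP-D3(BJ)/def2-SVP carries over to B3LYP-D3(BJ)/def2-TZVP as it is, within 0.8 kcal/mol in eight cases of ten; the barriers themselves move at least twice as far: 2.5 kcal/mol in the median against 0.3 kcal/mol; these numbers leave aside how near either level comes to the truth.

Worked on this pair: a move of 1.3 kcal/mol, beyond the allowance of 0.8 kcal/mol; the trifluoromethyl member has the lower barrier at B3LYP-D3(BJ)/def2-SVP and at B3LYP-D3(BJ)/def2-TZVP alike: the order holds.

How often such an estimate holds was counted on some computed cases of the class; for further cases it may hold less often.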